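The reactant end of the path holds two separate molecules, each with its bonds as drawn. The step as drawn is `COC(=O)[C:1]#[N+:4][S-:8].Fc1cc(F)cc([C:5]#[N:3])c1>>COC(=O)[c:1]1[n:4][s:8][c:5](-c2cc(F)cc(F)c2)[n:3]1`. In the first molecule the ester group is bonded to C1, C1 is joined to N4 by a triple bond, and N4 is bonded to S8. N4 bears a formal positive charge and S8 a formal negative charge, so the chain of C1, N4 and S8 is a unit of three atoms with two open ends. In the second molecule the cyano group, C5 triple-bonded to N3, is attached through C5 to a benzene ring, and the two fluorine atoms of that ring both stand meta to the cyano group.

As drawn, from left to right, this step is a 1,3-dipolar cycloaddition of a nitrile sulfide to a cyano group.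

Two bonds form, C1-N3 and S8-C5, and each joins one end of the three-atom unit to one end of the cyano group. No bond is drawn as breaking. Every atom of the two molecules reappears in the product, so the step joins the two molecules into one. The product, `COC(=O)[c:1]1[n:4][s:8][c:5](-c2cc(F)cc(F)c2)[n:3]1`, holds a five-membered ring. The atoms run C1, N4, S8, C5, N3 around that ring, C1 keeps the ester group and C5 keeps the fluorinated benzene ring. C1-N4 and N3-C5, triple bonds in the drawing of the reactants, are ring bonds in the drawing of the product.

Unless the sentence names something else, read every energy as electronic energy at B3LYP-D3(BJ)/def2-SVP in the gas phase and every barrier as measured from the complex of the two partners. Bond orders are Wiberg bond orders in the IAO basis and charges are IAO charges. How far apart do C1 and N3, and S8 and C5, stand at a point on the climb? 25% of the way along the stretch of the path in which the bonds change, the electronic energy at B3LYP-D3(BJ)/def2-SVP in the gas phase lies 12.6 kcal/mol above the complex of the two partners; C1-N3 measures 2.09 Å (bond order 0.26), S8-C5 measures 2.83 Å (0.16). Where does the transition state lie? The transition state is reached at 29% of the stretch of the path in which the bonds change. Judged by how far the bond changes have come at the transition state, 21% on average (under 40% early, over 60% late), the transition state is early; the per cent of the stretch says where it lies on the way, which is another measure. How high is the barrier? The calculation gives a barrier of 12.8 kcal/mol at B3LYP-D3(BJ)/def2-SVP in the gas phase, in electronic energy, above the complex of the two partners, beside a barrier of 15.0 kcal/mol at ωB97M-V/def2-TZVP//B3LYP-D3(BJ)/def2-SVP in the gas phase, in electronic energy, above the complex of the two partners. The path has a single stage. How do C1-N3 and S8-C5 stand past the saddle point? 50% of the way along the stretch of the path in which the bonds change, the electronic energy at B3LYP-D3(BJ)/def2-SVP in the gas phase lies 4.5 kcal/mol above the complex of the two partners; C1-N3 measures 1.68 Å (bond order 0.74), S8-C5 measures 2.58 Å (0.43). From the point at 50% of that stretch the energy has 51.4 kcal/mol yet to fall to the minimum at the product end of the path. The path carries a -46.9 kcal/mol reaction energy at B3LYP-D3(BJ)/def2-SVP in the gas phase, in electronic energy, between the minima at the two ends of the path.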